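Study notes, one pair to keep side by side.

The 3-cyanophenyl member: `N#Cc1cccc([C:5]2=[CH:6][CH2:7][S:4](=O)(=O)[CH2:10][CH:9]=[CH:8]2)c1>>N#Cc1cccc(/[C:5]([CH:6]=[CH2:7])=[CH:8]/[CH:9]=[CH2:10])c1.O=[S:4]=O`

The propyl member: `CCC[C:5]1=[CH:6][CH2:7][S:4](=O)(=O)[CH2:10][CH:9]=[CH:8]1>>CCC/[C:5]([CH:6]=[CH2:7])=[CH:8]/[CH:9]=[CH2:10].O=[S:4]=O`

The two reactions drawn here belong to one class: read from left to right, each is a cheletropic loss of sulfur dioxide from a 2,7-dihydrothiepine 1,1-dioxide to a hexa-1,3,5-triene whose middle double bond is cis along the chain.

One group is swapped: C5 carries a 3-cyanophenyl ring in the 3-cyanophenyl member and an unbranched propyl chain in the propyl member. The rest of the two reactants is drawn alike. The seven-membered ring runs C5, C6, C7, S4, C10, C9, C8 and back to C5. S4 bears two oxygens, each double-bonded, and sits between the methylene carbons C7 and C10. C6-C5 and C8-C9 are the ring's double bonds, joined through the single bond C5-C8.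

In both reactions C7-S4 and C10-S4 break, and no bond forms between atoms that were apart. C7-C6, C5-C8 and C9-C10 each rise to a double bond, and C6-C5 and C8-C9 each drop to a single bond.

The changed group stands on C5, and neither broken bond touches that atom. C5 is two bonds from C7 and three from C10, and both of its ring bonds change between single and double. The bond from C5 to the group is drawn alike on both sides.

The products are sulfur dioxide, made of S4 and its two oxygens, and an open chain of six carbons, C7, C6, C5, C8, C9, C10, with three double bonds. The group stands on C5 of that triene, at the middle double bond.

No structure is optimised anew for the other kind of energy: geometries and harmonic frequencies are those of B3LYP-D3(BJ)/def2-SVP; which barrier is the lower is said only for gaps over 1.0 kcal/mol; either member's barrier starts from the reactant at its lowest located minimum; the barriers are given at B3LYP-D3(BJ)/def2-SVP, in the gas phase, all of them; 298.15 K and 1 atm, ideal gas, are the conditions of the free energies.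

The 3-cyanophenyl member comes to a barrier of 20.2 kcal/mol in electronic energy, the propyl member to one of 21.3 kcal/mol; between the two lies a gap of 1.1 kcal/mol, the 3-cyanophenyl member being the lower.

In free energy, the 3-cyanophenyl member has a barrier of 16.3 kcal/mol and the propyl member one of 17.2 kcal/mol: 0.9 kcal/mol apart, and so too close to call.

Going from electronic energy to free energy, the barrier of the 3-cyanophenyl member moves by -3.9 kcal/mol, that of the propyl member by -4.1 kcal/mol; with its sign, as the propyl member's barrier less the 3-cyanophenyl member's, the gap reads +1.1 kcal/mol and then +0.9 kcal/mol: a move of 0.2 kcal/mol.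

With 128 pairs of 92 reactions of this class counted, the sizes of the moves have these medians: 4.3 kcal/mol for a barrier, 0.4 kcal/mol for a gap; for eight of ten gaps the move is 0.8 kcal/mol or less; 67 of the pairs have a gap that is called in electronic energy: in free energy the order is kept in 53 of these, turned round in none and too close to call in 14; this pair is among those counted.

As for a further pair of this class, the estimate of the gap in free energy is the gap in electronic energy, to within 0.8 kcal/mol in eight cases of ten; the barriers themselves move at least twice as far: 4.3 kcal/mol in the median against 0.4 kcal/mol; none of these numbers says how accurate the harmonic treatment is.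

This pair's own move of the gap, 0.2 kcal/mol, lies within the 0.8 kcal/mol that covers eight cases of ten; the 3-cyanophenyl member has the lower barrier in electronic energy; in free energy the two are too close to call.

How often such an estimate holds was counted on some computed cases of the class; for further cases it may hold less often.

B3LYP-D3(BJ)/def2-SVP puts the electronic barriers too low: on the same geometries ωB97M-V/def2-TZVP gives 37.3 kcal/mol for the 3-cyanophenyl member and 38.4 kcal/mol for the propyl member.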